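`[Au+:2]<-1(<-[CH:1]#[C:4]1CN[C:3](c1cc(nc2ccccc12)Cn1nc(C)cc1)=[O:5])<-[P](C(C)C)(C(C)C)C(C)C`

A propargyl amide of a quinoline sits side-on on a gold cation through its alkyne carbons C1 and C4: `[Au+:2]<-1(<-[CH:1]#[C:4]1CN[C:3](c1cc(nc2ccccc12)Cn1nc(C)cc1)=[O:5])<-[P](C(C)C)(C(C)C)C(C)C>>[Au:2](<-[P](C(C)C)(C(C)C)C(C)C)/[CH:1]=[C:4]1\C[NH+]=[C:3](c2cc(nc3ccccc23)Cn2nc(cc2)C)[O:5]1`. The ligands of Au2 at the start include triisopropylphosphine. The amide carbon C3 carries O5 and the quinoline ring, and that ring also bears a methylpyrazole on a methylene link. What happens here is the attack of an amide oxygen on an alkyne bound to gold. In the drawing C4-O5 forms while Au2-C4 breaks. Behind both energies and geometries stands OrbMol v2 (a neural network potential). At the end, gold sits on C1 alone, and O5, C3, the amide nitrogen, the methylene carbon and C4 make up a five-membered ring. This is one step of the cycle, from a complex taken as already formed. The system is a cation with one charge, treated without a counterion.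

The forecaster saw the structures, the type of step, the method and a remark on the start, and no number. The forecaster took the phosphine for a strong donor that left the gold cation a good but not extreme activator of the alkyne, with the metal already leaning toward C1 and the greater positive character on C4. It judged O5 a good nucleophile, held by a tether that allowed an exo closure with little strain, while the isopropyl groups stayed near C1, away from the forming bond, and the pyrazole and quinoline nitrogens acted mainly as spectators. The barrier, in its view, had to be modest, for the step mainly asked the metal to slip and the alkyne to bend. It reasoned that charge had to pass from the gold fragment to the ring, yet that the ring cation spread its charge over oxygen, nitrogen and C3. It expected a sigma bond in place of a pi bond, together with a strong bond from gold to the vinyl carbon, to make the step clearly downhill. It placed the saddle point fairly early, with the forming bond still long and the metal sliding onto C1.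

OrbMol v2 was fitted to ωB97M-V/def2-TZVPD; a small network trained at this level on similar steps corrected its electronic energies. Zero-point energy is left out of the electronic energies. Counting starts at the starting minimum, in gas-phase electronic energy, unless said otherwise. The path passes through a saddle point 14.6 kcal/mol above the start in electronic energy. The path started from a single initial conformer. For the barrier in electronic energy the guess stood at 10.0 kcal/mol, 4.6 kcal/mol too low. The step also carries a barrier of 13.9 kcal/mol in free energy (298 K, one atmosphere, low modes after Grimme). The thermal terms stem from the potential without the correction. Counted from the start, the final form is 2.4 kcal/mol lower in electronic energy. The saddle point then costs 17.0 kcal/mol in electronic energy for the reverse step. The free energy of the step at 298 K comes to -1.9 kcal/mol. On the end minus the start in electronic energy the forecaster said -14.0 kcal/mol, which is 11.6 kcal/mol too low.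

The geometry follows the two bonds named above. C4-O5 runs from 2.09 Å in the transition state to 1.47 Å at the end. For C4-O5 at the transition state the guess was 2.05 Å, 0.04 Å too short. At the transition state Au2-C4 measures 2.77 Å; it is 2.34 Å at the start and 3.02 Å at the end. For Au2-C4 in the transition state the guess stood at 2.60 Å, 0.17 Å too short. The remaining values trace the passage of gold onto C1 and the change at the alkyne and the amide. Au2-C1 passes from 2.26 Å through 2.12 Å at the transition state to 2.06 Å. C1-C4 passes from 1.22 Å through 1.25 Å at the transition state to 1.31 Å. O5-C3 measures 1.23 Å in the transition structure, against 1.21 Å at the start and 1.29 Å at the end. The angle Au2-C1-C4 goes from 79° at the start to 108° at the saddle point and to 125° at the end.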